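The carbodiimide `CN=C=NC1OCCO1` bears a methyl group on one nitrogen and, on the other, a ring carbon that carries two oxygens. That ring has five atoms, two of them oxygen. The second molecule, `CC(=O)O`, is acetic acid. With its atoms labelled, the reaction is `CN=[C:6]=[N:2]C1OCCO1.C[C:9](=[O:3])[OH:5]>>C/N=[C:6](/[NH:2]C1OCCO1)[O:3][C:9](C)=[O:5]`.

The step drawn here, read from left to right, is an addition of a carboxylic acid to a carbodiimide over a ring of six, giving the O-acylisourea.

In the carbodiimide, N2 is the nitrogen that bears the ring, and C6 is the central carbon. In the acid, C9 carries the methyl group, O3 is the carbonyl oxygen, and O5 is the hydroxyl oxygen, which holds H5. On the product side two bonds are new, N2-H5 and C6-O3, and one is gone, O5-H5. H5 passes from O5 to N2. N2-C6 drops to a single bond, O3-C9 drops to a single bond, and C9-O5 rises to a double bond. In the product, C6 has three neighbours: N2, O3 and the methyl-bearing nitrogen, to which it is double-bonded. N2 carries the former H5, C6 and the ring carbon. O3 bridges C6 and C9, and O5 is now the carbonyl oxygen of the acetyl group on O3.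

All energies are electronic energies in the gas phase; reaction energies are differences between the separate, relaxed molecules of the two sides; only the level of the energy changes: the geometries are those of B3LYP-D3(BJ)/def2-SVP. At M06-2X/def2-TZVP this step's reaction energy is -15.7 kcal/mol; at ωB97M-V/def2-TZVP it is -16.8 kcal/mol: the reaction energy shifts by -1.1 kcal/mol. Among the 49 steps counted for this class, the median shift is -1.0 kcal/mol and eight of ten fall between -1.3 kcal/mol and -0.8 kcal/mol; this step is among those counted and lies inside that span. On a further step of the class, take 1.0 kcal/mol off the value at M06-2X/def2-TZVP, and the result estimates its reaction energy at ωB97M-V/def2-TZVP, with a margin of 0.3 kcal/mol, as far as that span reaches from the median; that margin is on the change of level alone. Applied to this step, the rule turns -15.7 kcal/mol into -16.7 kcal/mol (less 1.0 kcal/mol), where ωB97M-V/def2-TZVP gives -16.8 kcal/mol; the difference, 0.1 kcal/mol, is inside the margin.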